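At the reactant end of the path no new bond exists yet between the azide and the ketone, and the whole change stands in one drawing: `N#CC[N:7]=[N+:6]=[N-:5].C=CC(=O)[CH:2]=[CH2:3]>>C=CC(=O)[C@H:2]1[N:7](CC#N)[N:6]=[N:5][CH2:3]1`. The step drawn here, read from left to right, is a 1,3-dipolar cycloaddition of an azide to an alkene. The azide is a chain of three nitrogen atoms: N7 carries the cyanomethyl group and is joined to N6, and N6 is joined to the terminal atom N5. As drawn, N6 bears a formal positive charge and N5 a formal negative one. The ketone has a carbonyl group flanked by two vinyl groups. One of these reacts: its inner carbon C2 is bonded to the carbonyl carbon, and its outer carbon C3 is a methylene end, joined to C2 by the double bond C2-C3. The other vinyl group stands unchanged on both sides of the drawing, and so does the cyano group.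

Two bonds form, N7-C2 and N5-C3. Each end of the nitrogen chain finds a carbon, so a ring of five atoms closes: C2, N7, N6, N5 and C3. On the right side of the drawing, C2-C3 drops to a single bond and N7-N6 drops to a single bond. The ring as drawn carries no formal charges.

What remains open is how the energy runs along this path. Here the level is B3LYP-D3(BJ)/def2-SVP in the gas phase, energies are told in electronic energy and a barrier is measured from the complex of the two partners, save where something else is named. Bond orders are Wiberg bond orders in the IAO basis. The atoms to look at are the pairs that must bond, N7 with C2 and N5 with C3. Once 24% of the stretch of the path in which the bonds change lies behind, the electronic energy at B3LYP-D3(BJ)/def2-SVP in the gas phase has come to 14.4 kcal/mol above the complex of the two partners; N7-C2 measures 2.38 Å (bond order 0.12), N5-C3 measures 2.36 Å (0.15).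

Where does the transition state lie? The transition state lies at 47% of the stretch of the path in which the bonds change. How high does it stand? The calculation gives a barrier of 18.7 kcal/mol at B3LYP-D3(BJ)/def2-SVP in the gas phase, in electronic energy, above the complex of the two partners. Beside it stands a barrier of 22.8 kcal/mol at ωB97M-V/def2-TZVP//B3LYP-D3(BJ)/def2-SVP in the gas phase, in electronic energy, above the complex of the two partners. How far have the two forming bonds changed at the transition state? At the transition state the two forming bonds stand, on average, at 36% of their change in bond order; under 40% counts as early and over 60% as late, so it is early; the per cent of the stretch measures something else, the place on the way. Along the path the bonds change in one stage.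

Beyond the transition state the atoms to look at are again N7 with C2 and N5 with C3. Once 75% of the stretch of the path in which the bonds change lies behind, the electronic energy at B3LYP-D3(BJ)/def2-SVP in the gas phase has come to 8.2 kcal/mol above the complex of the two partners; N7-C2 measures 1.88 Å (bond order 0.64), N5-C3 measures 1.72 Å (0.80). From the point at 75% of that stretch the energy has 27.1 kcal/mol yet to fall to the minimum at the product end of the path. The step has a -18.9 kcal/mol reaction energy at B3LYP-D3(BJ)/def2-SVP in the gas phase, in electronic energy, between the minima at the two ends of the path.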